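`Cc1ccc(/[C:5](=[CH:2]/[CH-:6][N+:3]#[C:10]C)[CH3:9])cc1`

Which of H9-C9 and H9-C10 has to be made, and which broken, in `Cc1ccc(/[C:5](=[CH:2]/[CH-:6][N+:3]#[C:10]C)[CH3:9])cc1>>Cc1ccc([C:5](/[CH:2]=[CH:6]\[N:3]=[CH:10]\C)=[CH2:9])cc1`?

The step drawn here, read from left to right, is a [1,6] shift of hydrogen from a methyl group, cis to the dipole on the far carbon of the vinyl group, to the nitrile carbon of a C-vinyl nitrile ylide, giving a 2-azatriene.

H9-C10 forms and H9-C9 breaks. No other bond to hydrogen is made or broken.

What is the reactant at the reacting atoms? It is a nitrile ylide with formal charges on neighbouring atoms: minus on C6 and plus on N3. N3 is triply bonded to C10, which carries a methyl group and no hydrogen. C6 bears one hydrogen and is bonded to C2, which also bears one hydrogen and is double-bonded to C5. C5 carries a para-tolyl group and C9, the methyl carbon that holds H9 and two further hydrogens.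

What is the product? It is a neutral molecule with no formal charges. C10 now holds the former H9 and its methyl group, and is double-bonded to N3.

How are the remaining drawn bonds rearranged? C9-C5 rises to a double bond, with C9 as a methylene end. C5-C2 drops to a single bond. C2-C6 rises to a double bond.

Barriers are heights above the reactant at its lowest located minimum; every structure stays as optimised in the gas phase; a solvent model changes the energy alone; the level is B3LYP-D3(BJ)/def2-SVP throughout, and the kind of energy is electronic.

This step's barrier stands at 12.4 kcal/mol in the gas phase and at 13.6 kcal/mol in a conductor-like polarizable continuum model of acetonitrile; that makes a shift of +1.2 kcal/mol.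

With 166 steps of this class counted, the shifts centre on a median of +1.2 kcal/mol, with eight of ten inside +0.8 kcal/mol to +1.5 kcal/mol; this step, itself counted, lies within that span.

For a further step that belongs to this class, add 1.2 kcal/mol to its barrier in the gas phase to estimate the one in the conductor-like model of acetonitrile, plus or minus 0.4 kcal/mol, the farthest that the span runs from its median; the margin tells how well the one medium's barrier can stand in for the other's, nothing on the continuum model's accuracy.

For the step at hand, 12.4 kcal/mol plus 1.2 kcal/mol gives 13.6 kcal/mol, the very value computed in the conductor-like model of acetonitrile, to the tenth; without the 1.2 kcal/mol of the rule the gap is 1.2 kcal/mol.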